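Which groups sit on or next to the reacting atoms of `CC(C)C[C:1]#[N+:2][CH-:3][C:8](C)=[CH2:7]>>CC(C)C[C:1]1=[N:2][CH:3]=[C:8](C)[CH2:7]1`? An isobutyl group stands on C1 and a methyl group on C8, C7 is a methylene end, and C3 carries one hydrogen.

The step drawn here, read from left to right, is a 1,5-electrocyclisation of a C-vinyl nitrile ylide.

What is the molecule on the left? It is an open chain with a formal positive charge on N2 and a formal negative charge on C3. The atoms C1, N2, C3, C8 and C7 form one unbranched run, with C1 and C7 at its two ends. C1 and N2 share a triple bond, and C8 and C7 share a double bond.

What is the molecule on the right? It is again a single molecule, this time uncharged as drawn: a five-membered ring of one nitrogen and four carbons.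

Which bonds are new, and which are gone? One bond forms, C1-C7, and it closes the ring. No bond breaks outright. The new bond joins the carbon that bears the isobutyl group to the methylene end.

Which of the remaining bonds differ between the two drawings? C1-N2 drops to a double bond. C8-C7 drops to a single bond. C3-C8 rises to a double bond.

The class is one in which one molecule becomes another; a reaction energy here is the product side's energy less the reactant side's, taken between the reactant and the product, each at its lowest located minimum; the geometries, the harmonic frequencies and the energies all come from one level, B3LYP-D3(BJ)/def2-SVP in the gas phase; free energies are for ideal gases at 298.15 K, each species at 1 atm.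

A correction of +3.0 kcal/mol leads from this step's reaction energy of -40.5 kcal/mol in electronic energy to -37.5 kcal/mol in free energy.

+1.9 kcal/mol is the entropy term by itself: with the count of molecules unchanged, translation carries over and rotation nearly so; the rest of the correction, +1.1 kcal/mol, is zero-point energy and thermal enthalpy.

For the 14,077 computed steps of whatever class in which one molecule becomes another, the largest with 26 non-hydrogen atoms, the corrections centre on a median of 0.0 kcal/mol, with four in five between -1.7 kcal/mol and +2.8 kcal/mol; so a step of no known class is estimated by its electronic reaction energy unchanged, with 2.8 kcal/mol as the margin.

Counting this class alone, 99 steps give a median correction of +3.4 kcal/mol, four in five between +2.6 kcal/mol and +4.0 kcal/mol; the step told here stands inside that range.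

With the class known, add 3.4 kcal/mol to a further step's electronic reaction energy to get the one in free energy, with a margin of 0.8 kcal/mol (how far that range reaches from its median); the two margins come from how far the corrections scatter; the error of the level itself is in neither.

Here the rule by the count of molecules leaves -40.5 kcal/mol as it stands, and the calculation gives -37.5 kcal/mol: a gap of 3.0 kcal/mol, outside that rule's margin of 2.8 kcal/mol.

With the class's median instead, -40.5 kcal/mol plus 3.4 kcal/mol makes -37.1 kcal/mol, 0.4 kcal/mol away from the computed -37.5 kcal/mol, inside the class's margin of 0.8 kcal/mol; of the two the class's rule lands nearer. With the geometries unchanged, a better level, ωB97M-V/def2-TZVP, gives this step an electronic reaction energy of -48.9 kcal/mol.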